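`C/[N:1]=[N+:8](\C)[N-:6]C(=O)C(F)(F)F.C[C:4](C)=[CH2:5]>>C[N:1]1[N:8](C)[N:6](C(=O)C(F)(F)F)[CH2:5][C:4]1(C)C`

`CC(=O)[N-:6]/[N+:8](C)=[N:1]/C.C[C:4](C)=[CH2:5]>>CC(=O)[N:6]1[N:8](C)[N:1](C)[C:4](C)(C)[CH2:5]1`

Each of the two reactions drawn here, read from left to right, is a 1,3-dipolar cycloaddition of an azimine to an alkene.

In the trifluoroacetyl member and the acetyl member alike, the alkene is isobutene: C4 is the alkene carbon that carries two methyl groups, and C5 is the methylene end. The other partner in each is a chain of three nitrogens in a row. N1 carries a methyl group and is drawn with a double bond to N8, the central nitrogen. N8 carries a second methyl group and the formal positive charge, and N6, at the other end of the chain, carries the formal negative charge.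

The two ends of the chain add across the alkene. Two bonds form, N1-C4 and N6-C5. No atom leaves and no bond is lost outright: N1-N8 drops to a single bond, and C4-C5 drops to a single bond.

One thing differs, the group on N6. The trifluoroacetyl member has a carbonyl carbon bonded to N6 and bearing a trifluoromethyl group; the acetyl member has a carbonyl carbon in that position bearing a methyl group. This group sits directly on an atom that gains a bond, and it stays in place through the reaction.

Each product is a saturated five-membered ring of three nitrogens and two carbons, with no formal charges.

Both kinds of energy are asked on one set of geometries, optimised at B3LYP-D3(BJ)/def2-SVP, with the harmonic frequencies from there; a barrier means, for both members, the height above the separated molecules; two barriers that lie 1.0 kcal/mol or less apart count as too close to call; every barrier below is computed at B3LYP-D3(BJ)/def2-SVP in the gas phase; the zero-point-corrected energy is the electronic energy plus the zero-point energy of the harmonic vibrations.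

In electronic energy the barrier is 6.4 kcal/mol for the trifluoroacetyl member and 8.1 kcal/mol for the acetyl member; the gap is 1.7 kcal/mol, and the lower barrier is the trifluoroacetyl member's.

The trifluoroacetyl member's barrier stands at 8.1 kcal/mol and the acetyl member's at 9.7 kcal/mol in the zero-point-corrected energy, a gap of 1.6 kcal/mol with the trifluoroacetyl member as the lower.

With the change of the kind of energy the trifluoroacetyl member's barrier moves by +1.7 kcal/mol and the acetyl member's by +1.6 kcal/mol; the gap between the two, counted as the acetyl member's barrier less the trifluoroacetyl member's, changes from +1.7 kcal/mol to +1.6 kcal/mol, by 0.1 kcal/mol.

For the 189 pairs counted in this class, which 162 reactions make up, a barrier's move has a median size of 1.7 kcal/mol, a gap's move one of 0.2 kcal/mol, and eight of ten gaps move by no more than 0.4 kcal/mol; the order that is called in electronic energy, in 117 pairs, stands in the zero-point-corrected energy in 112, is turned round in none and is too close to call in 5; this pair is among those counted.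

Should a further pair of this class come up, carry the gap over from electronic energy to the zero-point-corrected energy unchanged and allow 0.4 kcal/mol, which covers eight cases of ten; a single barrier is another matter: its median move, 1.7 kcal/mol, is at least twice the gap's, 0.2 kcal/mol; the 0.4 kcal/mol comes from the spread of the gaps' moves and holds nothing of the error of the harmonic treatment.

Worked on this pair: a move of 0.1 kcal/mol, within the 0.4 kcal/mol that eight of ten keep; the trifluoroacetyl member has the lower barrier in electronic energy and in the zero-point-corrected energy alike: the order holds.

How often such an estimate holds was counted on some computed cases of the class; for further cases it may hold less often.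

Outside that comparison, on the same geometries, the more reliable ωB97M-V/def2-TZVP gives electronic barriers of 15.4 kcal/mol for the trifluoroacetyl member and 14.6 kcal/mol for the acetyl member. By those values the two barriers are too close to rank. With zero-point energy, by the same corrections as above, they become 17.1 kcal/mol for the trifluoroacetyl member and 16.2 kcal/mol for the acetyl member, so there the two barriers are too close to rank.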